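Question: in the step `[BH3-:7][NH3+:4].C[C:2](C)=[N:5]c1ccccc1F>>[BH2:7][NH2:4].C[CH:2](C)[NH:5]c1ccccc1F`, where H4-N5 and H7-C2 have to be made and H4-N4 and B7-H7 have to be broken, how high is the barrier?

The step drawn here, read from left to right, is a transfer of two hydrogens from an amine borane to an imine.

The amine borane `[BH3-:7][NH3+:4]` is a single boron-nitrogen unit. B7 and N4 are joined by a single bond; B7 carries three hydrogens, among them H7, and N4 carries three hydrogens, among them H4. As drawn, B7 bears a formal negative charge and N4 a formal positive charge, and the molecule is neutral overall. The imine `C[C:2](C)=[N:5]c1ccccc1F` has a double bond between C2 and N5. C2 carries two methyl groups and no hydrogen. N5 also carries no hydrogen; its substituent is a six-membered carbon ring with a fluorine on the ring carbon next to the one bonded to N5.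

H4 is the hydrogen that N4 gives up and N5 takes. H7 is the hydrogen that B7 gives up and C2 takes. Two bonds form and two break, and C2-N5 drops to a single bond. No bond of the ring, of its fluorine or of the methyl groups is among those that change. The products are `[BH2:7][NH2:4]`, in which B7 and N4 each carry two hydrogens and no formal charge, and `C[CH:2](C)[NH:5]c1ccccc1F`, in which C2 now bears the former H7 and N5 now bears the former H4.

Gas phase, electronic energies, barriers from the separated molecules; the geometries come from B3LYP-D3(BJ)/def2-SVP. From B3LYP-D3(BJ)/def2-SVP to ωB97M-V/def2-TZVP this step's barrier goes from 4.8 kcal/mol to 13.3 kcal/mol: by +8.5 kcal/mol. In its class, 50 steps computed alike, the same change comes to +7.1 kcal/mol in the median and to between +6.5 kcal/mol and +8.6 kcal/mol in eight of ten: this step lies inside that span. Add the class's median to a barrier at B3LYP-D3(BJ)/def2-SVP: in eight of ten or more of these steps the sum lay within 1.5 kcal/mol of the barrier at ωB97M-V/def2-TZVP; on a next step of the class allow for as much. This step's own sum, 11.9 kcal/mol, misses its barrier at ωB97M-V/def2-TZVP by 1.4 kcal/mol: within the allowance; with nothing added the two barriers lie 8.5 kcal/mol apart; this step is itself among the 50 steps counted.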